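`[Cl:8][C:5][Cl:6].CC(C)(C)[C:3]#[CH:9]`

Two bonds have to be made, C5-C9 and C5-C3, and none is drawn as breaking: `[Cl:8][C:5][Cl:6].CC(C)(C)[C:3]#[CH:9]>>CC(C)(C)[C:3]1=[CH:9][C@@:5]1([Cl:8])[Cl:6]`.

The step drawn here, read from left to right, is an addition of a singlet carbene to an alkyne (a cyclopropene forms).

On the left stand two molecules. One is dichlorocarbene, a lone carbon C5 that carries Cl8 and Cl6 and nothing else. The other is tert-butylacetylene, a terminal alkyne whose triple bond runs between C9 and C3. C9 carries one hydrogen, and C3 carries the tert-butyl group. On the right stands one molecule, a cyclopropene, whose three-membered ring is made up of C3, C9 and C5. The link between C9 and C3 is a double bond in that ring. C5 now has four single bonds, to C3, C9, Cl8 and Cl6.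

The energies are electronic, in the gas phase; each reaction energy is taken between the separate, relaxed molecules of the two sides; the two levels differ in how the energy is computed, not in the structures: the geometries are those of B3LYP-D3(BJ)/def2-SVP. This step's reaction energy reads -67.9 kcal/mol at B3LYP/def2-SVP and -74.3 kcal/mol at B3LYP-D3(BJ)/def2-SVP, a shift of -6.4 kcal/mol. Within the class, over 239 counted steps, shifts run from -7.8 kcal/mol to -3.3 kcal/mol in eight cases of ten, with a median of -4.7 kcal/mol; this step, one of those counted, lies inside that span. On a further step of the class, take 4.7 kcal/mol off the value at B3LYP/def2-SVP, and the result estimates that step's reaction energy at B3LYP-D3(BJ)/def2-SVP, with a margin of 3.1 kcal/mol, that span's farthest reach from its median; that margin is on the change of level alone. This step by the rule: -67.9 kcal/mol less 4.7 kcal/mol comes to -72.6 kcal/mol, against -74.3 kcal/mol at B3LYP-D3(BJ)/def2-SVP, a gap of 1.7 kcal/mol, inside the margin. This step's reaction energy is better taken from ωB97M-V/def2-TZVP, which on the same geometries gives -68.4 kcal/mol.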